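Bonds to track in `Cc1cc(=O)n(-c2ccc(F)cc2)nc1C(=O)Nc1cccc(C(=O)N(C)C)[c:7]1[O-:3].[CH3:4][Br:5]>>Cc1cc(=O)n(-c2ccc(F)cc2)nc1C(=O)Nc1cccc(C(=O)N(C)C)[c:7]1[O:3][CH3:4].[Br-:5]`: O3-C4 forms and C4-Br5 breaks. The step drawn here, read from left to right, is a displacement of halide from an alkyl halide by an aryloxide.

Reading the drawing. In the reactants, O3 carries the formal negative charge and sits on the ring carbon C7. The two ring carbons beside C7 bear the amide nitrogen and the dimethylamide group. C4 is the methyl carbon of the bromomethane, bonded to Br5 and three hydrogens. In the products, O3 is bonded to both C7 and C4, and Br5 stands alone as bromide with the negative charge. The overall charge is minus one on each side of the arrow.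

Questions for later me: how high is the saddle point of this step? Is that one number, or several numbers for one and the same structure, depending on the kind of energy quoted? How far apart do those numbers lie?

Convention for these notes: energies are given in electronic energy from OrbMol v2 in the gas phase and a barrier is counted from the separated molecules, unless something else is named. The level is a learned one: OrbMol v2, a neural network potential that copies ωB97M-V/def2-TZVPD; only one starting conformer was followed.

Taken bare, this saddle point has a barrier that comes to 8.5 kcal/mol, in electronic energy. Same structure, free energy now, and the step shows a barrier that comes to 21.0 kcal/mol, in free energy (low modes after Grimme, 1 atm). Going from electronic energy to free energy (low modes after Grimme, 1 atm) raises the barrier by 12.5 kcal/mol.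

That free-energy number carries a standard state, and I keep forgetting what the term covers. A standard state is the reference pressure or concentration at which each species is taken when its free energy is stated.

Swap the standard state and the same saddle point comes with a barrier that comes to 19.1 kcal/mol, in free energy (low modes after Grimme, 1 M). Going from electronic energy to free energy (low modes after Grimme, 1 M) raises the barrier by 10.6 kcal/mol.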